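A: The step as drawn is `[H]/N=[C:6](/[NH2:5])[C@:8](C)(N)[C:9]#N>>C[C:8](N)=[C:6]=N.N#[C:9][NH2:5]`. On C8 sit a methyl group, an amino group and the cyano carbon C9. Next to it stands C6, which carries the amino nitrogen N5 and a doubly bonded nitrogen.

B: Which bonds have to change?

A: N5-C9 forms. C8-C9 breaks, and C6-N5 breaks as well. C8-C6 rises to a double bond. The amino group passes from C6 to C9 and leaves with the cyano group as `N#CN`, and `CC(N)=C=N` remains.

B: And the saddle point between those two ends?

A: There the reacting atoms form a ring of four atoms: N5, C6, C8 and C9. The saddle point and the minima on both sides were optimised at B3LYP-D3(BJ)/def2-SVP. The levels M06-2X/def2-TZVP and ωB97M-V/def2-TZVP are single points on those geometries.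

B: Then three things are open. How high is the barrier at the geometry's own level, what does each single point give, and how far does each stand from the geometry's own number?

A: For the energies, the level is B3LYP-D3(BJ)/def2-SVP in the gas phase and the energies are given in electronic energy, unless something else is named; a barrier is counted from the minimum at the reactant end of the path. The optimised structures give an 88.9 kcal/mol barrier in electronic energy above the minimum at the reactant end of the path at B3LYP-D3(BJ)/def2-SVP in the gas phase.

B: And the single points, one after the other?

A: The first yields a 94.4 kcal/mol barrier in electronic energy above the minimum at the reactant end of the path at M06-2X/def2-TZVP//B3LYP-D3(BJ)/def2-SVP in the gas phase. The second yields a 93.2 kcal/mol barrier in electronic energy above the minimum at the reactant end of the path at ωB97M-V/def2-TZVP//B3LYP-D3(BJ)/def2-SVP in the gas phase.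

B: What about the two ends of the path, in the same order of levels?

A: The optimised minima carry a reaction energy in electronic energy between the minima at the two ends of the path at B3LYP-D3(BJ)/def2-SVP in the gas phase that comes to 32.2 kcal/mol. The first single point brings a reaction energy in electronic energy between the minima at the two ends of the path at M06-2X/def2-TZVP//B3LYP-D3(BJ)/def2-SVP in the gas phase that comes to 35.3 kcal/mol. The second brings a reaction energy in electronic energy between the minima at the two ends of the path at ωB97M-V/def2-TZVP//B3LYP-D3(BJ)/def2-SVP in the gas phase that comes to 36.9 kcal/mol.

B: Back to the barrier: how far does each single point stand from the geometry's own level?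

A: Going from B3LYP-D3(BJ)/def2-SVP to M06-2X/def2-TZVP//B3LYP-D3(BJ)/def2-SVP, in electronic energy in the gas phase, raises the barrier, counted from the minimum at the reactant end of the path, by 5.5 kcal/mol. For the second single point, going from B3LYP-D3(BJ)/def2-SVP to ωB97M-V/def2-TZVP//B3LYP-D3(BJ)/def2-SVP, in electronic energy in the gas phase, raises the barrier, counted from the minimum at the reactant end of the path, by 4.3 kcal/mol.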